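One reactant, `CO[C:6](=[CH2:7])[O:5][CH2:8]/[CH:2]=[CH:4]/OC(C)=O`, stands at a fork: two paths leave it, they make and break the same bonds, and they go by different names, boat and chair. The boat path is written `CO[C:6](=[CH2:7])[O:5][CH2:8]/[CH:2]=[CH:4]/OC(C)=O>>CO[C:6]([CH2:7][C@@H:4](OC(C)=O)[CH:2]=[CH2:8])=[O:5]` and the chair path `CO[C:6](=[CH2:7])[O:5][CH2:8]/[CH:2]=[CH:4]/OC(C)=O>>CO[C:6]([CH2:7][C@H:4](OC(C)=O)[CH:2]=[CH2:8])=[O:5]`. Read along the drawn chain, C7 is a methylene carbon doubly bonded to C6. C6 carries a methoxy group and O5, O5 is joined to the methylene carbon C8, C8 is joined to C2, and C2 is doubly bonded to C4, which carries the acetoxy group. The six atoms from C7 to C4 are the reacting atoms, and the two ends of this chain, C7 and C4, are the pair that meet. On each path C7-C4 forms and O5-C8 breaks. C6-O5 rises to a double bond and C7-C6 drops to a single bond, while C8-C2 rises to a double bond and C2-C4 drops to a single bond. One single bond is traded for another, and both double bonds move one place along the chain. The methoxy group stays on C6 and the acetoxy group stays on C4; neither belongs to the reacting atoms. At each transition state the reacting atoms form a ring of six atoms, shaped as a boat on one path and as a chair on the other. The product is a methyl ester in which C4 is bonded to C7, to C2 and to the acetoxy oxygen, and in which C2 is doubly bonded to the end carbon C8. C4 is now a stereocentre: as drawn, the boat path leads to `C=C[C@@H](CC(=O)OC)OC(C)=O`, the chair path to `C=C[C@H](CC(=O)OC)OC(C)=O`. These are mirror images, and the hand drawn is arbitrary, since each path gives both from the achiral reactant. Three questions stand open. How high is the barrier on each path? Do the two paths end at the same energy? What differs between the two transition states?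

The bond orders are of Wiberg's kind, in the IAO basis and the charges are IAO charges, at B3LYP-D3(BJ)/def2-SVP. Which of the two changing bonds, C7-C4 or O5-C8, has come further on the boat path? O5-C8 is further along than C7-C4 at the boat transition state. Turning to the chair path, at the chair transition state, O5-C8 is further along than C7-C4. For the place of the saddle points along the path, the transition state is early in both paths.

Now the energies. What follows is electronic energy at ωB97M-V/def2-TZVP on geometries from B3LYP-D3(BJ)/def2-SVP in the gas phase wherever nothing else is named, with each barrier counted from the reactant at its lowest located minimum. The end points of the two paths come first: the reaction energy in electronic energy between the separate, relaxed molecules of the two sides at ωB97M-V/def2-TZVP//B3LYP-D3(BJ)/def2-SVP in the gas phase on the boat path, -36.5 kcal/mol, and that on the chair path, -36.5 kcal/mol, are about the same. At the two saddle points, going from the boat path to the chair path lowers the barrier in electronic energy above the reactant at its lowest located minimum at ωB97M-V/def2-TZVP//B3LYP-D3(BJ)/def2-SVP in the gas phase by 1.8 kcal/mol, from 26.1 kcal/mol to 24.3 kcal/mol. The chair path is favoured over the boat path, of the paths computed.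

The contrast between the two saddle points starts with how evenly the bond changes run: the synchronicity at the boat transition state, 0.60, is smaller than that at the chair transition state, 0.67. Bond progress and atomic charges come next: the two paths are about the same in the mean share of their change in bond order that the two forming and breaking bonds have made, the charge on C7, the charge on O5, the charge on C8 and the charge on C4, all at the transition state. A second pair of barriers belongs to the same optimised structures: the barrier in electronic energy above the reactant at its lowest located minimum at B3LYP-D3(BJ)/def2-SVP in the gas phase on the boat path, 21.1 kcal/mol, is higher than that on the chair path, 19.5 kcal/mol.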